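Trust nothing here that the drawing cannot show. The reaction as drawn is `CC(=O)c1ccc(/[CH:5]=[CH:3]/[O:8][CH2:1][CH:7]=[CH2:4])cc1>>CC(=O)c1ccc([C@@H:5]([CH2:4][CH:7]=[CH2:1])[CH:3]=[O:8])cc1`. The step drawn here, read from left to right, is a Claisen-type [3,3]-sigmatropic rearrangement of an allyl vinyl or allyl aryl ether, sulfide or amine.

Now the groups, atom by atom. C5 carries a hydrogen and a benzene ring, and that ring bears an acetyl group in the para position. C5 is double-bonded to C3, which carries a hydrogen and the ether oxygen O8. O8 is joined to C1, a methylene carbon; C1 is joined to C7, and C7 is double-bonded to C4, a methylene end. On the right of the arrow, C5 is a saturated carbon with four different groups on it: the hydrogen, the ring, C3 and C4. C3 is now an aldehyde carbon.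

So C5-C4 is the new bond and O8-C1 breaks, one bond of each kind. The drawing demands more around them: C3-O8 rises to a double bond, C5-C3 drops to a single bond, C1-C7 rises to a double bond, and C7-C4 drops to a single bond. Follow the chain from C5 through C3, O8, C1 and C7 to C4, and there are six atoms.

What the drawing cannot settle has to be asked, one question at a time, and from here on only the calculation can speak. Unless something else is named, an energy here is an electronic energy at B3LYP-D3(BJ)/def2-SVP in the gas phase, and a barrier is counted from the minimum at the reactant end of the path. By bond order is meant the Wiberg bond order in the IAO basis.

Start with the two bonds drawn as changing: how long are C5-C4 and O8-C1 on the climb, and what bond order does each carry? 25% into the stretch of the path in which the bonds change, the electronic energy at B3LYP-D3(BJ)/def2-SVP in the gas phase stands at 27.7 kcal/mol above the minimum at the reactant end of the path; C5-C4 is 2.58 Å long (bond order 0.13), O8-C1 is 1.85 Å long (0.55).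

Where does the transition state lie? The transition state lies at 39% of the stretch of the path in which the bonds change.

How much have C5-C4 and O8-C1 changed by then? The two forming and breaking bonds have made 44% of their change in bond order at the transition state, on average: by that measure (under 40% early, over 60% late) it is central; where it lies on the way, in per cent of the stretch, is another measure.

How high does it stand? The climb to it comes out as a 29.7 kcal/mol barrier in electronic energy above the minimum at the reactant end of the path at B3LYP-D3(BJ)/def2-SVP in the gas phase. Beside it stands a 35.8 kcal/mol barrier in electronic energy above the minimum at the reactant end of the path at ωB97M-V/def2-TZVP//B3LYP-D3(BJ)/def2-SVP in the gas phase.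

At that saddle point the reacting atoms form a ring of six atoms, in the shape of a boat. The path runs in one stage.

Do C5-C4 and O8-C1 change together, or one after the other? Along the path C5-C4 lags behind O8-C1.

At which points of that stretch does each bond reach the middle of its change? O8-C1 reaches half of its change at 31% of the stretch of the path in which the bonds change, and C5-C4 reaches half of its change at 59% of that stretch.

And further along, what is left of O8-C1, and how close has C4 come to C5? 98% into the stretch of the path in which the bonds change, the electronic energy at B3LYP-D3(BJ)/def2-SVP in the gas phase stands at 4.1 kcal/mol above the minimum at the reactant end of the path; C5-C4 is 1.67 Å long (bond order 0.89), O8-C1 is 2.56 Å long (0.02).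

Careful: at 98% of that stretch the path is not yet at its end: the energy there lies 15.1 kcal/mol above the minimum at the product end of the path. The step as drawn comes with a reaction energy of -11.0 kcal/mol in electronic energy between the minima at the two ends of the path at B3LYP-D3(BJ)/def2-SVP in the gas phase.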